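The step under discussion is drawn as `C[C:4](C)=[NH+:2][C-:3](N)CN.[H][H]>>C[CH:4](C)[NH:2][CH:3](N)CN`. The forecaster pictured a concerted addition of dihydrogen across the two ends of a dipole, with C3 and C4 as those ends.

The drawing itself settles the connections. N2 stands between C3 and C4 and carries a formal positive charge, while C3 carries a formal negative charge. C3 bears an amino group and an aminomethyl group, and C4 bears two methyl groups. In the step, C3-Ha and C4-Hb form, Ha-Hb breaks, and C4-N2 drops to a single bond. The product is neutral, with one new hydrogen on each of the two carbons, and N2 keeps its own hydrogen.

The forecaster pictured a filled orbital on C3 pushing into the antibonding orbital of dihydrogen, while an empty orbital at C4 would pull density from its bonding orbital. The forecaster expected something close to proton capture at C3 and hydride capture at C4. It reasoned that the release of charge separation would make the step strongly exothermic. It thought that this release would pull the transition state toward the early side. The forecaster argued that dihydrogen would be a poor nucleophile and a poor electrophile. It reasoned that the bond in dihydrogen would have to stretch before either new bond gained strength. The forecaster judged that this demand would set the barrier. At the transition state, Ha-Hb was expected to be stretched beyond its equilibrium length and unbroken. C3-Ha was expected to be partly formed. The forecaster concluded that the geometry would lie between reactant and product, and that the transition state would be central.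

The calculation can now be taken in turn. Partner A is `C[C:4](C)=[NH+:2][C-:3](N)CN`, which bears N2, C3 and C4, and partner B is `[H][H]`, which bears Hb and Ha. In the computed structures, the path runs in one stage, and the saddle point has a single imaginary frequency of 660i cm-1.

Next comes the height of that saddle point. Barriers are counted from the separated molecules; unless something else is named they are given in electronic energy, in the gas phase, at M06-2X/def2-TZVP//B3LYP-D3(BJ)/def2-SVP. With the saddle point and the minima on both sides kept as optimised at B3LYP-D3(BJ)/def2-SVP, the barrier in electronic energy above the separated molecules in the gas phase comes to 7.3 kcal/mol at B3LYP-D3(BJ)/def2-SVP, 7.8 kcal/mol at ωB97M-V/def2-TZVP and 10.5 kcal/mol at M06-2X/def2-TZVP. The blind forecast of 27.0 kcal/mol for the barrier in electronic energy above the separated molecules at M06-2X/def2-TZVP//B3LYP-D3(BJ)/def2-SVP in the gas phase lies 16.5 kcal/mol over the calculated value.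

The energy at the saddle point can be viewed from each partner in turn. The electronic distortion energy of partner B at B3LYP-D3(BJ)/def2-SVP in the gas phase, 6.7 kcal/mol, is smaller than that of partner A, 18.4 kcal/mol. The two distorted partners then meet with an electronic interaction energy of -17.9 kcal/mol between the two distorted partners at the transition state at B3LYP-D3(BJ)/def2-SVP in the gas phase. The frontier orbitals of the separated molecules come next: partner A has the HOMO of partner A at -3.6 eV at B3LYP-D3(BJ)/def2-SVP and the LUMO of partner A at 0.5 eV at B3LYP-D3(BJ)/def2-SVP, and partner B has the HOMO of partner B at -11.6 eV at B3LYP-D3(BJ)/def2-SVP and the LUMO of partner B at 1.9 eV at B3LYP-D3(BJ)/def2-SVP. Across the pair, the gap from the HOMO of partner A to the LUMO of partner B at B3LYP-D3(BJ)/def2-SVP, 5.5 eV, is smaller than the gap from the HOMO of partner B to the LUMO of partner A at B3LYP-D3(BJ)/def2-SVP, 12.1 eV.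

The geometry of the saddle point begins with the carbon end that bears the amino group, where the optimised structure has C3-Ha at 1.74 Å at the transition state. The forecast of 1.45 Å for C3-Ha is 0.29 Å shorter than the calculated value. At the other carbon end, C3-Ha at the transition state, 1.74 Å, is shorter than C4-Hb, 1.81 Å. The finished bonds are C3-Ha at 1.12 Å at the product end of the path and C4-Hb at 1.11 Å. Partner B starts with Ha-Hb at 0.77 Å at the reactant end of the path and arrives at Ha-Hb at 0.91 Å at the transition state. The forecast of 1.02 Å for Ha-Hb is 0.11 Å longer than the calculated value.

Lengths give one measure of the changes, and electronic structure gives another. By bond order is meant the Wiberg bond order in the IAO basis, by charge the IAO charge, at B3LYP-D3(BJ)/def2-SVP. The three bonds to hydrogen carry a bond order of 0.28 for C3-Ha at the transition state, a bond order of 0.26 for C4-Hb and a bond order of 0.65 for Ha-Hb. The link from C4 to the nitrogen has a bond order of 1.28 for C4-N2. The charge on each carbon end can be read beside its starting value: C3 has -0.02 e on C3 at the reactant end of the path and 0.08 e on C3 at the transition state. The same comparison for the other end gives -0.01 e on C4 at the reactant end of the path and 0.04 e on C4 at the transition state.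

How far has each bond come? C3-Ha has made 28% of its change in bond order, and C4-Hb has made 27% of its change in bond order. Ha-Hb has made 33% of its change in bond order. On average the three forming and breaking bonds stand at 29% of their change in bond order. The blind forecast that the transition state would be central does not hold: the transition state is early.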